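You asked how the barriers rank, and the answer begins with the groups beside each bond that turns. First take `C[CH2:8][c:6]1ccc[cH:4][c:3]1-[c:1]1[cH:5]ccc2n(C)c(C(=O)NC[C@H](N)C(=O)O)c[c:7]21`, compound P, where a benzene ring carrying an ethyl group joins through C3-C1 to the benzene half of an indole. That indole has a methyl group on its ring nitrogen. Next to the axis of compound P, C7 belongs to a fused ring, C5 bears a hydrogen, C6 bears a methylene carbon and C4 bears a hydrogen. An amide chain ending in an amino acid stands on the five-membered ring of the indole, away from the turning bond.

Next comes `COC(=O)c1ccc2[nH][cH:14][c:15](-[c:9]3[n:11]([CH2:13]C)cn[cH:16]3)[c:12]2c1`, compound Q, an indole whose five-membered ring joins through C9-C15 to an imidazole carrying an ethyl group on N11. Around C9-C15 of compound Q, C12 belongs to a fused ring, C14 bears a hydrogen, N11 bears a methylene carbon and C16 bears a hydrogen. A methyl ester sits out on the benzene half of the indole.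

Last is `Cn1cncc1[C@H](O[CH2:22][c:21]1ccc(C#N)[cH:18][c:23]1-[c:24]1[cH:17]ccc2cccc[c:20]21)c1ccc(C#N)nc1`, compound R, where a benzene ring joins a naphthalene through C23-C24. Next to the axis of compound R, C18 bears a hydrogen, C21 bears a methylene carbon, C17 bears a hydrogen and C20 belongs to a fused ring. A nitrile group stands on the ring atom beyond C18, and the methylene on C21 leads through an ether oxygen to a carbon holding a methylimidazole and a cyanopyridine.

Each shows a rotation about the bond linking two aromatic rings, through the plane. How do the barriers rank? Keep one feature of the drawings in view: in compound Q both rings at the axis are five-membered, and in compounds P and R both are six-membered. The origin of both geometries and energies is the neural network potential OrbMol v2.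

Walk the first one through. In the flat form of compound P C6 lines up with C5, and C4 with C7. At the saddle point the twist of one ring against the other of compound P comes to 1°; it is about 70° in the form it leaves and about 70° in the form it reaches. Where C6 of compound P passes C5, the nearest approach is H8···H5 at 1.75 Å.

Now the second. In the flat form of compound Q N11 lines up with C14, and C16 with C12. The twist about C9-C15 of compound Q goes from about 90° in the form it leaves to 1° in the transition state and to about 50° in the form it reaches. At the saddle point, where N11 of compound Q meets C14, H13···H14 is down to 2.02 Å.

And the third. Going through the plane brings C21 of compound R past C17 and C18 past C20. The twist about C23-C24 of compound R is about 65° in the form it leaves, 7° in the transition state and about 65° in the form it reaches. On the edge where C21 of compound R faces C17, the closest contact at the saddle point is H22···H17 at 1.79 Å.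

Gas-phase electronic energy is meant, measured from the starting minimum. The first passage crosses a saddle point 15.8 kcal/mol above the start for compound P. One starting conformer of each molecule was followed. The other passages give a barrier of 3.2 kcal/mol for compound Q and a saddle point 21.0 kcal/mol above the start for compound R. The potential was trained to match ωB97M-V in def2-TZVPD. The end of compound P lies at 0.1 kcal/mol against the start, which counts as level. A single saddle point was found for each molecule, and others may exist. The end of compound Q lies 1.0 kcal/mol above the start. End minus start of compound R is 0.1 kcal/mol, too little to call one the lower.

Now your question has its answer. From the lowest barrier to the highest the order is compound Q, compound P, compound R. Look back at the drawings beside that order: an amide chain, an ester and a nitrile ride on separate frameworks. These are different molecules, so a gap in barrier need not come from the axis alone.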